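Notes for later, one step, as drawn: `CNc1nc(C)c(-c2nc3ccccc3s2)c(N[C@@H]2C[C@H](CO)[C@@H](O)[C@H]2[OH:6])n1.Cn1cc[n+:5]([C:9](C)=O)c1.CC(=O)[O-:3]>>CNc1nc(C)c(-c2nc3ccccc3s2)c(N[C@@H]2C[C@H](CO)[C@@H](O)[C@H]2[O:6][C:9](C)=O)n1.CC(=O)[OH:3].Cn1cc[n:5]c1`.

The forecaster's first thought was that the reactants would lie together as a tightly bound ion pair in the gas phase. The step is an acyl transfer from an acyl imidazolium ion to an alcohol, with a carboxylate taking the proton. C9 is the acetyl carbon, bonded to N5 in the acetyl methylimidazolium, and N5 bears the positive charge as drawn. O6 is a hydroxyl oxygen of the substrate and carries H6, while O3 is an oxygen of the acetate. O6-C9 and H6-O3 form. C9-N5 and O6-H6 break.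

The forecaster reasoned that the charges must be neutralised in this step. It reasoned that the pair would have to reorganise so that the hydroxyl oxygen faced C9. The forecaster judged C9 very electrophilic and the cationic imidazole an excellent leaving group. It concluded that the intrinsic barrier would be small. The forecaster expected the barrier to be mostly the cost of distorting the ion pair and pulling the proton while the carbonyl pyramidalised.

For the proton, the forecaster reasoned that O6 would become nucleophilic only as it lost H6. It argued that acetate would be a strong base in the gas phase. H6-O3 should then be close to a formed but stretched bond at the saddle point. The forecaster thought C9-N5 weak in the cation. It expected this bond to be clearly lengthened at a tetrahedral-like geometry but not fully broken. The leaving group should depart at or just after the addition.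

The neural network potential OrbMol v2 gave both geometries and energies. The potential aims to copy ωB97M-V/def2-TZVPD. Every electronic energy carries a correction from a small network taught on similar steps at the potential's target DFT level. Gas-phase electronic energy is meant, measured from the minimum on the reactant side; at the reactant end the molecules lie together as a single complex. This step has a reaction energy that comes to -8.6 kcal/mol between the two end minima, where the products remain together as one complex. The computation returns a barrier that comes to 11.2 kcal/mol; the blind forecast of 13.0 kcal/mol for the barrier was 1.8 kcal/mol too high. The barrier counts from one arrangement and conformer of the partners, and a lower one may exist.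

Now the bonds. Wiberg bond orders stem from GFN2-xTB. The two forming bonds show O6-C9 with a bond order of 0.42 in the transition state and H6-O3 with a bond order of 0.44. The two breaking bonds show C9-N5 with a bond order of 0.82 and O6-H6 with a bond order of 0.38.

Then the lengths. The carbon-oxygen bond to the acetyl group appears as O6-C9 measuring 1.82 Å at the transition state, and the ester has an O6-C9 separation of 1.36 Å at the product end. On the proton, the hydroxyl group shows O6-H6 of length 0.99 Å at the reactant end and O6-H6 measuring 1.21 Å in the transition structure. The bond to O3 comes out with H6-O3 measuring 0.98 Å in the path's last minimum. The computed structure shows H6-O3 measuring 1.20 Å at the transition state; the guess of 1.15 Å for H6-O3 was 0.05 Å too short. The bond to the imidazole ring has C9-N5 of length 1.45 Å in the path's first minimum. Next to that stands C9-N5 measuring 1.51 Å at the saddle; the forecast of 1.70 Å for C9-N5 was 0.19 Å too long. The electronic energies contain no zero-point energy, and a hydrogen moves in this step. Not drawn is a hydrogen bond at the start, from a hydroxyl hydrogen of the substrate to O3. The path ends with the imidazole off the carbon, and a shallow adduct in between cannot be ruled out at the reference level.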